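`c1ccc([N-:1][N+:5]#[CH:4])cc1.C[C:8]#[C:2]C(F)(F)F`

Notes on this one, for later. The phenyl ring sits on N1, and N1 carries the formal negative charge. Next to it stands N5 with the formal positive charge, and N5 is joined by a triple bond to C4, which carries one hydrogen. In the other partner, C8 bears a methyl group, C2 bears the trifluoromethyl group, and a triple bond joins C8 and C2.

As drawn: `c1ccc([N-:1][N+:5]#[CH:4])cc1.C[C:8]#[C:2]C(F)(F)F>>C[c:8]1[n:1](-c2ccccc2)[n:5][cH:4][c:2]1C(F)(F)F`.

The drawn product has a five-membered ring. Going round it: C8, N1, N5, C4, C2, and back to C8. The first partner brings the chain N1, N5, C4 into the ring, and the second brings C8 and C2. The phenyl ring stays on N1, the methyl group on C8, the trifluoromethyl group on C2, and the hydrogen on C4. So the nitrogen end with the phenyl ring ends up on the carbon with the methyl group, and the carbon end with its hydrogen ends up on the carbon with the trifluoromethyl group. Two bonds form: C4-C2 and N1-C8. C4 and N5 are bonded in both drawings, and so are N5 and N1, and C2 and C8.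

The step drawn here, read from left to right, is a 1,3-dipolar cycloaddition of a nitrile imine to an alkyne.

The path runs in one stage.

Conventions for these notes: unless something else is named, barriers are counted from the complex of the two partners and given in electronic energy, in the gas phase, at B3LYP-D3(BJ)/def2-SVP. Also, by bond order is meant the Wiberg bond order in the IAO basis, by charge the IAO charge.

What I want from the path is where its top sits and how high it is. Along the calculated path, C4-C2 and N1-C8 are the two to watch. In the calculation, 2% into the stretch of the path in which the bonds change, the electronic energy at B3LYP-D3(BJ)/def2-SVP in the gas phase stands at 7.6 kcal/mol above the complex of the two partners; C4-C2 is 2.56 Å long (bond order 0.08), N1-C8 is 2.72 Å long (0.06).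

Where does the transition state lie? The transition state comes at 17% of the stretch of the path in which the bonds change.

How high is the barrier at that transition state? The calculation has a 9.5 kcal/mol barrier above the complex of the two partners, in electronic energy at B3LYP-D3(BJ)/def2-SVP in the gas phase. Beside it stands a 10.8 kcal/mol barrier above the complex of the two partners, in electronic energy at ωB97M-V/def2-TZVP//B3LYP-D3(BJ)/def2-SVP in the gas phase.

What do the forming bonds say about its position? The two forming bonds have made 14% of their change in bond order at the transition state, on average: by that measure (under 40% early, over 60% late) it is early; where it lies on the way, in per cent of the stretch, is another measure.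

What do C4-C2 and N1-C8 look like beyond the transition state? On the computed path, 76% into the stretch of the path in which the bonds change, the electronic energy at B3LYP-D3(BJ)/def2-SVP in the gas phase stands at 49.9 kcal/mol below the complex of the two partners; C4-C2 is 1.48 Å long (bond order 1.11), N1-C8 is 1.78 Å long (0.90).

The path goes on beyond the point at 76% of that stretch: the energy there is still 52.7 kcal/mol above the minimum at the product end of the path. The whole step comes with a reaction energy that comes to -102.6 kcal/mol between the minima at the two ends of the path, in electronic energy at B3LYP-D3(BJ)/def2-SVP in the gas phase.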